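I start from the drawing: `COC(=O)[CH:9]=[N+:1]=[N-:5].c1cc(C[C:7]#[CH:8])co1>>COC(=O)[C@@H:9]1[N:1]=[N:5][C:7](Cc2ccoc2)=[CH:8]1`.

I read the left side. C9 bears the ester group and one hydrogen, and it is bonded to N1. N1 is bonded to N5, and N5 is the end of the chain. N1 holds the formal plus charge and N5 the formal minus charge. Now the other partner. C7 bears a methylene group, and that methylene links to a furan ring. C8 is the terminal alkyne carbon and bears one hydrogen. The furan ring and the ester group stay intact on the right side.

Now I read across the arrow. Two bonds form, C9-C8 and N5-C7. C9, N1, N5, C7 and C8 are joined in a ring of five atoms on the right. C9-N1 drops to a single bond. C8-C7 is drawn triple on the left and double on the right. C9 keeps its ester group, and C7 keeps its methylene group.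

What kind of step is this? The step drawn here, read from left to right, is a 1,3-dipolar cycloaddition of a diazo compound to an alkyne.

I need my terms settled now. The level here is B3LYP-D3(BJ)/def2-SVP in the gas phase and the kind of energy electronic energy, save where another is named; a barrier is measured from the complex of the two partners. Bond orders are Wiberg bond orders in the IAO basis and charges are IAO charges.

I look at C9-C8 and N5-C7. Once 4% of the stretch of the path in which the bonds change lies behind, the electronic energy at B3LYP-D3(BJ)/def2-SVP in the gas phase has come to 12.8 kcal/mol above the complex of the two partners; C9-C8 measures 2.52 Å (bond order 0.07), N5-C7 measures 2.55 Å (0.06).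

Where does the transition state lie? The transition state is reached at 32% of the stretch of the path in which the bonds change. At the transition state the reacting atoms form a ring of five atoms. The ester group on C9 is s-trans: its carbonyl oxygen lies on the side of its bond to C9 away from the double bond C9-N1.

How high is the barrier? The climb comes out as a barrier of 21.3 kcal/mol in electronic energy above the complex of the two partners at B3LYP-D3(BJ)/def2-SVP in the gas phase. Beside it stands a barrier of 23.4 kcal/mol in electronic energy above the complex of the two partners at ωB97M-V/def2-TZVP//B3LYP-D3(BJ)/def2-SVP in the gas phase.

How far have the bond changes come at the transition state? Judged by how far the bond changes have come at the transition state, 29% on average (under 40% early, over 60% late), the transition state is early; the per cent of the stretch says where it lies on the way, which is another measure. The path has a single stage.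

Past the transition state, I return to C9-C8 and N5-C7. Once 51% of the stretch of the path in which the bonds change lies behind, the electronic energy at B3LYP-D3(BJ)/def2-SVP in the gas phase has come to 14.4 kcal/mol above the complex of the two partners; C9-C8 measures 1.97 Å (bond order 0.62), N5-C7 measures 2.08 Å (0.53). At 51% of that stretch the path is not yet at its end: the energy there lies 54.4 kcal/mol above the minimum at the product end of the path. The calculation gives a reaction energy of -40.0 kcal/mol in electronic energy between the minima at the two ends of the path at B3LYP-D3(BJ)/def2-SVP in the gas phase.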